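`[CH:9]#[N+:6][CH2-:5].CC/[CH:8]=[CH:1]/C=O`

Two bonds have to be made: C9-C1 forms and C5-C8 forms. Nothing on the list of drawn bonds breaks. The partners are `[CH:9]#[N+:6][CH2-:5]`, a chain of three heavy atoms with a positive formal charge on N6 and a negative one on C5, and `CC/[CH:8]=[CH:1]/C=O`, an enal whose C1 carries the aldehyde group and whose C8 carries the ethyl group. C9 and C5 are the two ends of the chain, C1 and C8 are the two carbons of the alkene, so joining end to end closes a ring. The product `CC[C@@H:8]1[CH2:5][N:6]=[CH:9][C@H:1]1C=O` is a five-membered ring holding C8, C5, N6, C9 and C1. The C1-C8 bond drops to a single bond as drawn, and the N6-C9 triple bond drops to a double bond. At the saddle point the shape of the enal is s-trans.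

So much the drawings tell. What do they leave open? How high is the barrier, and how does that figure depend on the level that is asked? Before any figure, a sceptic wants the convention: barriers are counted from the separated molecules; unless something else is named they are given in electronic energy, in the gas phase, at B3LYP-D3(BJ)/def2-SVP. The saddle point and the minima on both sides were optimised at that level, and every other level is a single point on those structures.

What does the geometry's own level say? The search there ends in a 2.8 kcal/mol barrier in electronic energy above the separated molecules at B3LYP-D3(BJ)/def2-SVP in the gas phase. And where does the ring land? The answer is a -64.7 kcal/mol reaction energy in electronic energy between the separate, relaxed molecules of the two sides at B3LYP-D3(BJ)/def2-SVP in the gas phase.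

Now the name of the level is changed one part at a time, beginning with the basis set. With the Pople double-zeta set the step has a 1.2 kcal/mol barrier in electronic energy above the separated molecules at B3LYP-D3(BJ)/6-31G(d)//B3LYP-D3(BJ)/def2-SVP in the gas phase. As a shift, set against B3LYP-D3(BJ)/def2-SVP, B3LYP-D3(BJ)/6-31G(d)//B3LYP-D3(BJ)/def2-SVP lowers the barrier, counted from the separated molecules, by 1.6 kcal/mol, both in electronic energy in the gas phase. The reaction energy there is a -67.8 kcal/mol reaction energy in electronic energy between the separate, relaxed molecules of the two sides at B3LYP-D3(BJ)/6-31G(d)//B3LYP-D3(BJ)/def2-SVP in the gas phase.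

What of the triple-zeta set? This level yields a 4.2 kcal/mol barrier in electronic energy above the separated molecules at B3LYP-D3(BJ)/def2-TZVP//B3LYP-D3(BJ)/def2-SVP in the gas phase. Here, set against B3LYP-D3(BJ)/def2-SVP, B3LYP-D3(BJ)/def2-TZVP//B3LYP-D3(BJ)/def2-SVP raises the barrier, counted from the separated molecules, by 1.4 kcal/mol, both in electronic energy in the gas phase. The product side comes with a -59.3 kcal/mol reaction energy in electronic energy between the separate, relaxed molecules of the two sides at B3LYP-D3(BJ)/def2-TZVP//B3LYP-D3(BJ)/def2-SVP in the gas phase.

Next a level with another functional in its name. The single points return a 2.9 kcal/mol barrier in electronic energy above the separated molecules at M06-2X/6-31G(d)//B3LYP-D3(BJ)/def2-SVP in the gas phase. For the comparison, set against B3LYP-D3(BJ)/def2-SVP, M06-2X/6-31G(d)//B3LYP-D3(BJ)/def2-SVP moves the barrier, counted from the separated molecules, by 0.1 kcal/mol, which counts as about the same, both in electronic energy in the gas phase. For the ring closure one finds a -75.2 kcal/mol reaction energy in electronic energy between the separate, relaxed molecules of the two sides at M06-2X/6-31G(d)//B3LYP-D3(BJ)/def2-SVP in the gas phase.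

One level remains to be asked. Its result is a 5.2 kcal/mol barrier in electronic energy above the separated molecules at ωB97X-D/6-311+G(d,p)//B3LYP-D3(BJ)/def2-SVP in the gas phase. The ring closure has a -71.3 kcal/mol reaction energy in electronic energy between the separate, relaxed molecules of the two sides at ωB97X-D/6-311+G(d,p)//B3LYP-D3(BJ)/def2-SVP in the gas phase. As for the barrier's shift, set against B3LYP-D3(BJ)/def2-SVP, ωB97X-D/6-311+G(d,p)//B3LYP-D3(BJ)/def2-SVP raises the barrier, counted from the separated molecules, by 2.4 kcal/mol, both in electronic energy in the gas phase.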